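The bonds to be made in `N#C/[CH:8]=[CH:7]\[CH:9]=[CH2:1].N#C[C:6]#[C:3]C#N>>N#C[C@@H:8]1[CH:7]=[CH:9][CH2:1][C:6](C#N)=[C:3]1C#N` are C1-C6 and C8-C3, and no bond has to be broken outright. The step drawn here, read from left to right, is a Diels-Alder reaction with an alkyne as the dienophile.

The diene `[CH2:1]=[CH:9]/[CH:7]=[CH:8]\C#N` is an open chain of four labelled carbons, C1, C9, C7 and C8, with the double bonds C1-C9 and C7-C8 joined through the single bond C9-C7. Its end C1 is a methylene end with two hydrogens. Its other end, C8, bears one hydrogen and a cyano group, and the inner atoms C9 and C7 bear one hydrogen each. The double bond C7-C8 is drawn with the cyano group and C9 on the same side. The alkyne `N#C[C:6]#[C:3]C#N` has a triple bond between C6 and C3, and each of these two atoms carries a cyano group, leaving the molecule with no hydrogen at all.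

The methylene end C1 bonds to C6, and C8 bonds to C3. At the saddle point the reacting atoms C1, C9, C7, C8, C3 and C6 form a ring of six atoms. Four bonds already present change order: C1-C9 drops to a single bond, C7-C8 drops to a single bond, C9-C7 rises to a double bond, and C6-C3 passes from triple to double. The three cyano groups take part in none of these changes as drawn.

What is new in the product `N#C[C:6]1=[C:3](C#N)[C@H:8](C#N)[CH:7]=[CH:9][CH2:1]1` is a carbocycle of six ring atoms, closed by C1-C6 and C8-C3 and holding the double bonds C9-C7 and C6-C3. C1 is a ring methylene, C8 is a stereocentre bearing one hydrogen and its cyano group, and C6 and C3 each keep their cyano group.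

Counted from the separated molecules; in this class two molecules meet at the saddle point; all at B3LYP-D3(BJ)/def2-SVP in the gas phase, the geometries and harmonic frequencies too. Added here is the change in zero-point energy, the energy that a molecule's vibrations keep even at absolute zero. The barrier goes from 17.6 kcal/mol in electronic energy to 18.6 kcal/mol with zero-point energy: by +1.0 kcal/mol. 78 reactions counted for the class: a median correction of +1.0 kcal/mol, four in five between +0.6 kcal/mol and +1.2 kcal/mol. Adding 1.0 kcal/mol to the electronic barrier of each of these reactions gave the one with zero-point energy to within 0.4 kcal/mol in at least four cases in five: the margin to keep. Here: 18.6 kcal/mol by the sum, 18.6 kcal/mol by the calculation: 0.0 kcal/mol apart, inside the margin.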